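Question: which atoms of the two partners join in this step, which bonds change, and how does the step stand within its class?

In the pyrone `O=c1o[cH:1][cH:3][cH:8][c:6]1C(F)(F)F`, C6 carries the trifluoromethyl group and lies next to the carbonyl carbon, while C1 carries a hydrogen and lies next to the ring oxygen. In the alkyne `c1ccc([C:7]#[CH:5])nc1`, C7 carries a pyridine ring, attached through the ring carbon beside the nitrogen, and C5 is the terminal carbon with its hydrogen. The product side shows a single molecule, `O=C1O[C@H:1]2[CH:3]=[CH:8][C@:6]1(C(F)(F)F)[CH:5]=[C:7]2c1ccccn1`. As drawn, from left to right, this step is a Diels-Alder reaction of a 2-pyrone with an alkyne.

The pyrone ring as drawn holds six atoms, five carbons and one oxygen. C1 and C6 stand three bonds apart in that ring on either way round: by C3 and C8 on one side, by the ring oxygen and the carbonyl carbon on the other. Two bonds are new on the product side, C6-C5 and C1-C7, and the pairing is fixed by the drawing: the carbon with the trifluoromethyl group takes the terminal alkyne carbon, and the carbon beside the ring oxygen takes the alkyne carbon with the pyridine ring. No link between two atoms is gone as drawn; what is lost is multiple bonding. C5-C7 drops from a triple to a double bond. C1-C3 drops to a single bond, C6-C8 drops to a single bond, and C8-C3 rises to a double bond. The two alkyne carbons add a third two-atom link between C1 and C6, and the product is a bicyclic molecule with C1 and C6 as its two ring-junction atoms, each drawn with a defined configuration.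

Both levels are run on one set of geometries, from B3LYP-D3(BJ)/def2-SVP; a reaction energy is the difference between the separate, relaxed molecules of the two sides; the energies are electronic, in the gas phase. For this step the calculation gives a reaction energy of -39.5 kcal/mol at M06-2X/def2-TZVP and of -44.2 kcal/mol at ωB97M-V/def2-TZVP: a shift of -4.7 kcal/mol. Within the class, over 389 counted steps, the median shift is -4.9 kcal/mol and eight of ten fall between -5.9 kcal/mol and -4.3 kcal/mol; this step is among those counted and lies inside that span. As to a further step of the class, the class's rule gives that step's reaction energy at ωB97M-V/def2-TZVP as the one at M06-2X/def2-TZVP less 4.9 kcal/mol, give or take 1.0 kcal/mol, that span's farthest reach from its median; what the margin covers is the shift's spread among the counted steps, not the error of either level. Applied to this step, the rule turns -39.5 kcal/mol into -44.4 kcal/mol (less 4.9 kcal/mol); at ωB97M-V/def2-TZVP the calculation gives -44.2 kcal/mol; the two values lie 0.2 kcal/mol apart, inside the margin.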